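Notes to self on what "the barrier" means for this cycloaddition. Start with the drawings. The diene `C1CC1/[CH:3]=[CH:1]/[CH:6]=[CH2:7]` carries a cyclopropyl group on C3, while its other terminus C7 is a plain methylene end. The dienophile `O=C/[CH:9]=[CH:8]/Cl` has the aldehyde group on C9 and the chlorine on C8. C7-C8 forms and C3-C9 forms, so a six-membered ring closes. C6-C1 rises to a double bond. C7-C6, C1-C3 and C8-C9 each drop to a single bond. The saddle point is the exo one, with the dienophile s-cis, and the product is `O=C[C@H]1[C@H](Cl)CC=C[C@@H]1C1CC1`.

Working from the structures alone, the forecaster reasoned that the aldehyde group makes the dienophile poor in electrons and that the cyclopropyl group feeds density into the diene. It reasoned that this pairing should put the barrier below that of the unsubstituted parent reaction. The forecaster thought that the exo approach and the substituents near the reacting carbons would give some of that back. For the reaction energy the forecaster argued that turning two pi bonds into two sigma bonds should release a lot of energy. It expected three substituents on neighbouring ring carbons to make the product somewhat less stable than a parent-type one.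

Convention before any energy: barriers are counted from the separated molecules; unless something else is named they are given in electronic energy, in the gas phase, at ωB97M-V/def2-TZVP//B3LYP-D3(BJ)/def2-SVP. For the climb to the saddle point the calculation finds a barrier of 17.5 kcal/mol in electronic energy above the separated molecules at ωB97M-V/def2-TZVP//B3LYP-D3(BJ)/def2-SVP in the gas phase. On the height, the blind forecast of 17.0 kcal/mol for the barrier in electronic energy above the separated molecules at ωB97M-V/def2-TZVP//B3LYP-D3(BJ)/def2-SVP in the gas phase came out 0.5 kcal/mol too low, which counts as a hit. The other side of the step has a reaction energy in electronic energy between the separate, relaxed molecules of the two sides at ωB97M-V/def2-TZVP//B3LYP-D3(BJ)/def2-SVP in the gas phase that comes to -44.9 kcal/mol. The blind forecast of -36.0 kcal/mol for the reaction energy in electronic energy between the separate, relaxed molecules of the two sides at ωB97M-V/def2-TZVP//B3LYP-D3(BJ)/def2-SVP in the gas phase came out 8.9 kcal/mol too high.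

Now the kind of energy, one rung at a time. With vibrations in their ground state I get a barrier of 19.4 kcal/mol in electronic energy with zero-point energy above the separated molecules at ωB97M-V/def2-TZVP//B3LYP-D3(BJ)/def2-SVP in the gas phase. The thermal rung is a barrier of 18.6 kcal/mol in enthalpy above the separated molecules at ωB97M-V/def2-TZVP//B3LYP-D3(BJ)/def2-SVP in the gas phase. Then comes a barrier of 32.5 kcal/mol in free energy (harmonic, 1 atm) above the separated molecules at ωB97M-V/def2-TZVP//B3LYP-D3(BJ)/def2-SVP in the gas phase. Treating the soft vibrations differently leaves a barrier of 33.3 kcal/mol in free energy (low modes after Grimme, 1 atm) above the separated molecules at ωB97M-V/def2-TZVP//B3LYP-D3(BJ)/def2-SVP in the gas phase. The standard state of a free energy for dissolved species is a concentration of one mole per litre for each species, where the gas convention fixes a pressure of one atmosphere. In that convention the same saddle point has a barrier of 30.6 kcal/mol in free energy (harmonic, 1 M) above the separated molecules at ωB97M-V/def2-TZVP//B3LYP-D3(BJ)/def2-SVP in the gas phase.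

Last, the level of theory on fixed geometries: keeping the structures of the saddle point and of the minima on both sides as B3LYP-D3(BJ)/def2-SVP gave them, the barrier in electronic energy above the separated molecules in the gas phase is 10.1 kcal/mol at B3LYP-D3(BJ)/def2-SVP, 8.4 kcal/mol at PBE0-D3(BJ)/def2-SVP, 17.9 kcal/mol at ωB97X-D/def2-TZVP and 17.5 kcal/mol at ωB97M-V/def2-TZVP. Against the geometry's own level, in electronic energy in the gas phase, the change from B3LYP-D3(BJ)/def2-SVP to PBE0-D3(BJ)/def2-SVP//B3LYP-D3(BJ)/def2-SVP lowers the barrier, counted from the separated molecules, by 1.6 kcal/mol. For the range-separated functional, in electronic energy in the gas phase, the change from B3LYP-D3(BJ)/def2-SVP to ωB97X-D/def2-TZVP//B3LYP-D3(BJ)/def2-SVP raises the barrier, counted from the separated molecules, by 7.9 kcal/mol.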